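Which bonds have to be made and broken in `O=[C:5]=[C:9](Cl)Cl.C[C:3]#[CH:1]>>C[C:3]1=[CH:1][C:9](Cl)(Cl)[C:5]1=O`, and what becomes of the barrier of this step?

As drawn, from left to right, this step is a [2+2] cycloaddition of a ketene with an alkyne to a cyclobutenone.

The bonds to be made are C9-C1 and C5-C3, and no atom leaves its partner. The ketene is the molecule with the chain of oxygen, C5 and C9: C5 carries a double bond to oxygen and a double bond to C9, and C9 carries two chlorine atoms and no hydrogen. The alkyne is propyne, whose triple bond joins C3 and C1; C3 bears a methyl group and C1 bears one hydrogen. C9-C5 drops to a single bond. C3-C1 becomes a double bond. In the product, C1, C3, C5 and C9 form a ring of four carbons.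

As its zero a barrier has the separated molecules; every structure stays as optimised in the gas phase; a solvent model changes the energy alone; all barriers rest on electronic energies from B3LYP-D3(BJ)/def2-SVP. This step's barrier stands at 13.5 kcal/mol in the gas phase and at 10.2 kcal/mol in a conductor-like polarizable continuum model of acetonitrile; the shift with the change of medium is -3.3 kcal/mol. In the class as counted, 80 steps, eight of ten shifts lie from -3.2 kcal/mol to -0.4 kcal/mol, around a median of -1.7 kcal/mol; this step, itself counted, lies below that span. As for a further step of this class, its barrier in the gas phase less 1.7 kcal/mol stands for the one in the conductor-like model of acetonitrile, the margin being 1.5 kcal/mol (so far does the span reach from its median); no error of a continuum model is in that margin, only the spread of the shift; more than half of the median shift is margin here (1.5 kcal/mol of 1.7 kcal/mol): the direction carries to a further step, the size much less so. With this step's own numbers the rule reads 13.5 kcal/mol less 1.7 kcal/mol, or 11.8 kcal/mol, and the calculation in the conductor-like model of acetonitrile has 10.2 kcal/mol, so that 1.6 kcal/mol lies between the two, outside the margin; without the 1.7 kcal/mol of the rule the gap is 3.3 kcal/mol.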